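Notes to self, for later. In the reaction as drawn, `c1ccc([C:8]#[N+:7][N-:3][C:1](c2cccnc2)=[CH2:9])cc1>>c1ccc([C:8]2=[N:7][N:3]=[C:1](c3cccnc3)[CH2:9]2)cc1`, a phenyl ring sits on C8 and a pyridyl ring, joined through one of its ring carbons, sits on C1. C9 carries no group at all: it is a bare methylene end with two hydrogens and a double bond to C1. The reactant is an open chain of five atoms, running C8, N7, N3, C1, C9. C8 is triply bonded to N7, N7 bears the formal plus charge, and its neighbour N3 bears the formal minus charge. N3 is singly bonded to C1, the carbon with the pyridyl ring. That makes C8 and C9 the two ends of the chain, one with the phenyl ring and one with only hydrogens. The step is a single ring closure: the chain ends meet and the new C8-C9 bond forms. C1-C9 drops to a single bond, N3-C1 rises to a double bond, and C8-N7 goes from triple to double. The product is neutral and has one new ring of five atoms. Its methylene, C9, now stands between the ring carbons C1 and C8.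

For this reaction's class there is a card (the numbers of one class's reactions, counted together), made from 34 reactions that we computed ourselves; as drawn, each is a 1,5-electrocyclisation of an N-vinyl nitrile imine; without exception they start from an N-vinyl nitrile imine with phenyl on the nitrile carbon and a group on the vinyl carbon that bears nitrogen. A barrier counts from the minimum at the reactant end of the path; all energies are electronic, at ωB97M-V/def2-TZVP//B3LYP-D3(BJ)/def2-SVP in the gas phase. The card's barriers have a median of 13.3 kcal/mol; eight of ten lie between 11.8 kcal/mol and 14.4 kcal/mol. As an estimate for a member left out, the median of the others has a mean absolute error of 0.8 kcal/mol; for 91% of the members it lies within two kcal/mol. The card's estimate for this reaction, made without it, comes to 13.3 kcal/mol. This reaction's calculated barrier is 12.8 kcal/mol. The range of eight in ten of the card's barriers has this one inside it. The estimate stands 0.5 kcal/mol too high, which is smaller than the 0.8 kcal/mol that the card errs by on the mean. At the saddle point, C8-C9 measures 2.39 Å to 2.45 Å in eight of ten of the card's reactions, 2.41 Å by the card's estimate and 2.42 Å in the calculation.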